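`[H]/[N:7]=[C:3](\C)N.C[O:8][CH2:4]C`

The ring in which the bonds change holds four atoms at the saddle point, C3, N7, C4 and O8, and they come from this reaction: `[H]/[N:7]=[C:3](\C)N.C[O:8][CH2:4]C>>C[O:8][C@:3](C)(N)[NH:7][CH2:4]C`. In this step, as in every member of its class, a carbon-nitrogen bond forms, a carbon-oxygen bond forms, a carbon-oxygen bond breaks and a carbon-nitrogen double bond becomes a single bond; the members are steps that start from two molecules, all from a public data set and recomputed here. The class takes in which changing bonds share an atom and leaves out all else in a structure; in size the members go up to 10 non-hydrogen atoms.

One molecule, `[H]/[N:7]=[C:3](\C)N`, is acetamidine. Its carbon C3 carries a methyl group and an amino group, and a double bond joins C3 to N7, a nitrogen with one hydrogen on it. The other molecule, `C[CH2:4][O:8]C`, is ethyl methyl ether. Its oxygen O8 is bonded on one side to a methyl group and on the other to C4, the methylene carbon of the ethyl group. Neither molecule as drawn has a ring or a formal charge. C4-O8 breaks, and this parts the ether into an ethyl group at C4 and a methoxy group at O8. C4-N7 forms, joining the ethyl group to the nitrogen. O8-C3 forms, joining the methoxy group to the amidine carbon, and C3-N7 drops to a single bond. The product, `C[CH2:4][NH:7][C@@:3](C)(N)[O:8]C`, is an open chain with two new bonds. N7 now bears a hydrogen, the ethyl group and C3. C3 now bears four different groups, namely methyl, amino, methoxy and ethylamino, and it is drawn as a stereocentre of one defined configuration.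

The two barriers told here count from the separated molecules; in this class two molecules meet at the saddle point; all at B3LYP-D3(BJ)/def2-SVP, geometries and harmonic frequencies too, as ideal gases at 298.15 K and 1 atm each. Three terms lead from the electronic barrier to the free energy of activation: zero-point energy, thermal enthalpy, and minus the temperature times the entropy, each as a change. This step's barrier goes from 71.2 kcal/mol in electronic energy to 82.6 kcal/mol in free energy: by +11.4 kcal/mol. By itself the entropy term is +12.7 kcal/mol: two molecules that moved freely are one unit at the saddle point, and that motion is now vibration. Four in five of 65 counted steps of the class show a correction from +10.7 kcal/mol to +14.0 kcal/mol, median +12.3 kcal/mol; this step's correction lies inside that range. To estimate a further step of this class, add 12.3 kcal/mol to its electronic barrier and expect to be within 1.7 kcal/mol, as for at least four in five counted steps. This step's own sum, 83.5 kcal/mol, misses the computed 82.6 kcal/mol by 0.9 kcal/mol: inside the margin. With the geometries unchanged, a better level, ωB97M-V/def2-TZVP, gives this step an electronic barrier of 79.7 kcal/mol.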